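Start from the drawing alone: `C/[N:9]=[CH:3]/[CH:8]=[C:7](/CC#N)[O:1][C:2](C)=O>>C[N:9](/[CH:3]=[CH:8]\[C:7](CC#N)=[O:1])[C:2](C)=O`. The forecaster thought of the imine nitrogen N9 reaching through the conjugated chain for the acetyl carbon C2. The step drawn here, read from left to right, is a 1,5-shift of an acyl group from oxygen to nitrogen. On the left the acetyl group sits on O1, the methyl sits on N9, and the cyanomethyl group sits on C7. On the right the acetyl group sits on N9 and C7 carries a ketone oxygen. So N9-C2 forms and O1-C2 breaks in the same step. Along the chain N9-C3 drops to a single bond, C3-C8 rises to a double bond, C8-C7 drops to a single bond and C7-O1 rises to a double bond.

The forecaster pictured a concerted shift, with the carbon-oxygen bond lengthening as the carbon-nitrogen bond shortened. The forecaster reasoned that the methyl on N9 would make it a reasonably good lone-pair donor. The cyanomethyl group on C7 should pull electron density from O1 and let the carbon-oxygen bond break without much charge building up. The methyl on C2 should not seriously hinder the approach of the nitrogen. The forecaster judged the amide product clearly more stable than the starting enol ester with its imine. It reasoned that the step would release energy and that the transition state would sit near the middle of the path. The forecaster inferred a definite barrier from a neutral nitrogen attacking with no external base. At the transition state N9-C2 should still be long, while O1-C2 should be stretched only moderately from its ester value. The forecaster concluded that the transition state would be central.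

The calculation finds a saddle point between the two ends, with a single imaginary frequency of 325i cm-1. Of the stretching of the two forming and breaking bonds in the imaginary mode, N9-C2 makes up 78%.

The forming bond is the place to begin. The optimised structure has N9-C2 measuring 1.87 Å at the transition state. The forecast of 1.98 Å for N9-C2 was 0.11 Å too long, which counts as a hit. The path ends with N9-C2 measuring 1.41 Å at the product end of the path.

Now the breaking bond. The path starts with O1-C2 measuring 1.39 Å at the reactant end of the path, and the transition state has O1-C2 measuring 1.57 Å at the transition state. The forecast of 1.76 Å for O1-C2 was 0.19 Å too long.

The charges are IAO charges and the bond orders are of Wiberg's kind, in the IAO basis, at B3LYP-D3(BJ)/def2-SVP. Next come two charges on the attacking atom, N9 with a charge of -0.27 e at the reactant end of the path and N9 with a charge of -0.18 e at the transition state.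

How far have the bonds come? The transition state carries N9-C2 with a bond order of 0.44 and O1-C2 with a bond order of 0.66. Down the chain it has N9-C3 with a bond order of 1.67 and C3-C8 with a bond order of 1.22. The oxygen end of the chain has C8-C7 with a bond order of 1.54 and C7-O1 with a bond order of 1.23. N9-C2 has made 40% of its change in bond order, and O1-C2 has made 32% of its change in bond order. The two forming and breaking bonds have made 36% of their change in bond order on average. The blind forecast that the transition state would be central does not hold: the transition state is early.

How high is the climb? The level is M06-2X/def2-TZVP//B3LYP-D3(BJ)/def2-SVP in the gas phase and the energies are given in electronic energy, unless something else is named; a barrier is counted from the minimum at the reactant end of the path. For the step as a whole the calculation has a reaction energy of -5.8 kcal/mol in electronic energy between the minima at the two ends of the path at M06-2X/def2-TZVP//B3LYP-D3(BJ)/def2-SVP in the gas phase. On the geometries optimised at B3LYP-D3(BJ)/def2-SVP, the saddle point's and those of the minima on both sides, the barrier in electronic energy above the minimum at the reactant end of the path in the gas phase comes to 7.3 kcal/mol at B3LYP-D3(BJ)/def2-SVP, 9.4 kcal/mol at M06-2X/6-311+G(d,p), 10.2 kcal/mol at M06-2X/6-31G(d), 8.4 kcal/mol at ωB97X-D/def2-SVP and 10.1 kcal/mol at M06-2X/def2-TZVP. The blind forecast of 26.0 kcal/mol for the barrier in electronic energy above the minimum at the reactant end of the path at M06-2X/def2-TZVP//B3LYP-D3(BJ)/def2-SVP in the gas phase was 15.9 kcal/mol too high.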